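`F[B-:2](F)([CH2:3][CH:6]=[CH2:4])[N+:7](C1CC1)=[CH2:8]`

One group is changed and nothing else: the substituent on N7. The cyclopropyl member runs as `F[B-:2](F)([CH2:3][CH:6]=[CH2:4])[N+:7](C1CC1)=[CH2:8]>>F[B:2](F)[N:7](C1CC1)[CH2:8][CH2:4][CH:6]=[CH2:3]`. The (methoxycarbonyl)methyl member starts from `[CH2:4]=[CH:6][CH2:3][B-:2](F)(F)[N+:7](=[CH2:8])CC(=O)OC`, with that group on N7 in place of the three-membered ring.

Before any number, what can the drawing settle? In both drawings C4-C8 forms and C3-B2 breaks. C6-C3 gains double-bond character, while C4-C6 and N7-C8 each drop to a single bond. N7 neither forms nor breaks a bond as drawn. The changed group thus sits on an atom next to two that do: C8, which gains a bond, and B2, which loses one.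

What has to be known, then? How high is the barrier with each group? Does the change on N7 reach the bonds that form and break? Where does each step end?

The barrier comes at the outset, and for that a convention is needed: energies are given in electronic energy at ωB97M-V/def2-TZVP//B3LYP-D3(BJ)/def2-SVP in the gas phase and a barrier is counted from the reactant at its lowest located minimum, unless something else is named. Each member's transition state is a boat; the chair paths are not compared here. Taking the pair in the order of the question, going from the (methoxycarbonyl)methyl member to the cyclopropyl member raises the barrier in electronic energy above the reactant at its lowest located minimum at ωB97M-V/def2-TZVP//B3LYP-D3(BJ)/def2-SVP in the gas phase by 1.6 kcal/mol, from 13.7 kcal/mol to 15.3 kcal/mol.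

That gap alone leaves the saddle points unseen. One definition has to come in here: by bond order is meant the Wiberg bond order in the IAO basis, by charge the IAO charge, at B3LYP-D3(BJ)/def2-SVP. The group stands on N7, bonded to C8. The next bond to ask about is C4-C8, and then C3-B2, at B2 on the other side of N7. How long are these two bonds at the saddle point, and what charge sits on the atoms at their ends? The two members are about the same in the C4-C8 distance, the C3-B2 distance, the charge on C4, the charge on C3, the charge on B2 and the charge on C8, all at the transition state.

Where on the path does each saddle point stand? The transition state of the (methoxycarbonyl)methyl member is early, while the transition state of the cyclopropyl member is central. How evenly do the two bonds change in the cyclopropyl member? C4-C8 and C3-B2 are about equally far along at the transition state of the cyclopropyl member.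

Where does each step end? The reaction energy in electronic energy between the reactant and the product, each at its lowest located minimum at ωB97M-V/def2-TZVP//B3LYP-D3(BJ)/def2-SVP in the gas phase for the (methoxycarbonyl)methyl member, -27.6 kcal/mol, and that for the cyclopropyl member, -28.1 kcal/mol, are about the same.

One question remains for a sceptic: how far does the gap between the barriers hang on the method? Set beside the first pair of barriers, the barrier in electronic energy above the reactant at its lowest located minimum at B3LYP-D3(BJ)/def2-SVP in the gas phase for the (methoxycarbonyl)methyl member, 10.6 kcal/mol, and that for the cyclopropyl member, 11.5 kcal/mol, are about the same.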